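Which bonds change in this step, between which atoms, and what barrier does the step have? On the reacting atoms of `C[C:4](=[CH2:7])[O:8][CH2:3]/[CH:1]=[CH:6]/c1cccnc1>>C[C:4]([CH2:7][C@@H:6](c1cccnc1)[CH:1]=[CH2:3])=[O:8]` sit a methyl group, on C4, and a pyridine ring, on C6, joined through the ring carbon two bonds from the ring nitrogen. As drawn, from left to right, this step is a Claisen-type [3,3]-sigmatropic rearrangement of an allyl vinyl or allyl aryl ether, sulfide or amine. The reactant is an ether. On one side of O8 stands C4, which bears the methyl group and carries a double bond to the methylene end C7. On the other side stands the methylene carbon C3, bonded to C1, and C1 shares a double bond with C6, drawn trans. C1 and C6 each bear one hydrogen. The six reacting atoms, in sequence along the chain, are C7, C4, O8, C3, C1 and C6. The pyridine nitrogen is bonded to none of them. One bond forms and one breaks: C7-C6 forms, joining the two ends of that chain, and O8-C3 breaks. Four changes of order belong to the same step: C4-O8 rises to a double bond, C3-C1 rises to a double bond, C7-C4 drops to a single bond and C1-C6 drops to a single bond. At the saddle point the reacting atoms form a ring of six atoms, a chair. New in the product `[CH2:3]=[CH:1][C@@H:6]([CH2:7][C:4](C)=[O:8])c1cccnc1` are a methyl ketone, with O8 doubly bonded to C4, and a vinyl group whose methylene end is C3. C6 now bears a hydrogen, the pyridine ring, that vinyl group and C7, and it is a stereocentre as drawn. The geometries come from B3LYP-D3(BJ)/def2-SVP; the barriers, electronic energies in the gas phase, count from the reactant at its lowest located minimum. At M06-2X/def2-TZVP this step's barrier is 34.2 kcal/mol, at ωB97M-V/def2-TZVP 32.7 kcal/mol: a move by -1.5 kcal/mol. Its class, 2,091 steps computed alike, has a median of -1.1 kcal/mol for that change, with eight of ten from -1.6 kcal/mol to -0.2 kcal/mol: this step lies inside that span. Add the class's median to a barrier at M06-2X/def2-TZVP: in eight of ten or more of these steps the sum lay within 0.9 kcal/mol of the barrier at ωB97M-V/def2-TZVP; on a next step of the class allow for as much. Tried on this step: 33.1 kcal/mol expected, 32.7 kcal/mol found at ωB97M-V/def2-TZVP: off by 0.4 kcal/mol, inside the allowance.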